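Given `[H]/[N:2]=[N+:1](/C)[CH2-:7].[CH4:9]>>C[N:1]([NH2:2])[CH2:7][CH3:9]`, where C7-C9 and N2-H9 have to be made and C9-H9 has to be broken, what does this step do at its atoms, and how is its barrier corrected?

The bonds that change in this step: a carbon-carbon bond forms, a hydrogen-nitrogen bond forms, a carbon-hydrogen bond breaks and a nitrogen-nitrogen double bond becomes a single bond; the members of its class, steps that start from two molecules, drawn from a public data set and recomputed here, share this pattern. In the steps of one class the same bonds change and the same ones share an atom; the members have at most 9 non-hydrogen atoms.

Let us start with the two molecules. The nitrogen partner, `[H]/[N:2]=[N+:1](/C)[CH2-:7]`, is a chain of three heavy atoms, C7, N1 and N2, with a methyl group as a branch on N1. N1 carries a formal positive charge and a double bond to N2. C7 is a methylene end with a formal negative charge: it holds two hydrogens and its bond to N1. N2 bears one hydrogen. The other partner, `[CH4:9]`, is methane, and its carbon C9 holds four hydrogens, of which H9 is the one that reacts.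

Now take the changes one at a time. C9-H9 breaks, and C9 is left with three hydrogens. C9 takes up a new bond to the methylene end C7. H9 takes up a new bond to N2, and N1-N2 drops to a single bond. At the saddle point the reacting atoms C7, N1, N2, H9 and C9 form a ring of five atoms. In the product, `[CH3:9][CH2:7][N:1](C)[NH2:2]`, the new C7-C9 bond makes an ethyl group on N1, N2 bears two hydrogens, the former H9 among them, and the formal charges on N1 and C7 are gone.

The two barriers are taken from the separated molecules; one level serves throughout, B3LYP-D3(BJ)/def2-SVP, for geometries and harmonic frequencies too; free energies are for ideal gases at 1 atm each, 298.15 K; in this class two molecules meet at the saddle point. Zero-point energy, thermal enthalpy and entropy all change on the way up; the first two changes, and minus the temperature times the third, make the electronic barrier a free energy of activation. This step's barrier is 39.6 kcal/mol in electronic energy and 48.2 kcal/mol in free energy: a correction of +8.6 kcal/mol. By itself the entropy term is +10.1 kcal/mol: two molecules that moved freely are one unit at the saddle point, and that motion is now vibration. 36 steps of the class are counted: their median correction is +9.2 kcal/mol, and four of five run from +8.4 kcal/mol to +10.7 kcal/mol; this step's correction lies inside that range. An estimate for a further step of the class: its electronic barrier and 9.2 kcal/mol on top, give or take 1.5 kcal/mol; at least four counted steps in five bear that out. Here: 48.8 kcal/mol by the sum, 48.2 kcal/mol by the calculation: 0.6 kcal/mol apart, inside the margin.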